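How high is the barrier of the step `C[C:5](Cl)=[C:9]=O.CCC(C)=[C:7]=[O:4]>>CC/C(C)=[C:7]1/[C@@:5](C)(Cl)[C:9](=O)[O:4]1`, and what does its saddle point look like?

On seeing the two structures the forecaster reasoned that the terminal carbon C5 would attack the central cumulene carbon C7. The drawing shows what each of these atoms carries. C5 bears a methyl group and a chlorine and is double-bonded to C9, which carries the carbonyl oxygen. C7 is double-bonded to O4 and to the carbon that bears the methyl and ethyl groups. As drawn, from left to right, this step is a [2+2] cycloaddition of two ketenes to a 4-alkylidene beta-lactone (the diketene type). Partner A is `C[C:5](Cl)=[C:9]=O`, which bears C5 and C9, and partner B is `CCC(C)=[C:7]=[O:4]`, which bears O4 and C7. The drawn product holds a four-membered ring. Its ring atoms are C5, C7, O4 and C9. Bonds C5-C7 and C9-O4 form, while C5-C9 and C7-O4 each drop to a single bond. C5 ends up as a quaternary centre with its methyl group and chlorine, C9 as the lactone carbonyl carbon, and C7 as the ring carbon of the exocyclic double bond.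

The forecaster expected the C5-C7 bond to be well developed at the saddle point. It thought the C9-O4 bond would still be long and that negative charge on O4 would only be starting to reach back to C9. The barrier was the next thing to estimate. The forecaster argued that the chlorine on C5 would draw electron density from that carbon and make it a poorer nucleophile. It expected that to raise the barrier. The forecaster reasoned that two cumulenes closing a ring would give up considerable conjugation with no catalyst to help. It reasoned too that gas-phase energies would leave out any help from solvent for a polarised saddle point. The forecaster concluded that all of this would push the barrier up. Last, the forecaster judged that one bond well formed and the other barely begun would place the transition state as central overall.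

Now for the calculation. What follows is electronic energy at ωB97M-V/def2-TZVP on geometries from B3LYP-D3(BJ)/def2-SVP in the gas phase wherever nothing else is named, with each barrier counted from the separated molecules. The saddle point between the two sides has a single imaginary frequency of 470i cm-1. How high is the climb to it? Keeping the structures of the saddle point and of the minima on both sides as B3LYP-D3(BJ)/def2-SVP gave them, the barrier in electronic energy above the separated molecules in the gas phase is 18.3 kcal/mol at B3LYP-D3(BJ)/def2-SVP, 24.5 kcal/mol at B3LYP/6-31G(d), 17.4 kcal/mol at B3LYP-D3(BJ)/6-31G(d), 24.5 kcal/mol at ωB97X-D/def2-TZVP and 21.5 kcal/mol at ωB97M-V/def2-TZVP. The blind forecast of 30.0 kcal/mol for the barrier in electronic energy above the separated molecules at ωB97M-V/def2-TZVP//B3LYP-D3(BJ)/def2-SVP in the gas phase lies 8.5 kcal/mol over the calculated value. The ring closure as a whole has a reaction energy in electronic energy between the separate, relaxed molecules of the two sides at ωB97M-V/def2-TZVP//B3LYP-D3(BJ)/def2-SVP in the gas phase that comes to -39.1 kcal/mol.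

Next comes the geometry of the saddle point. The carbon-carbon contact comes out with a C5-C7 distance of 2.00 Å at the transition state. The forecast of 2.12 Å for C5-C7 is 0.12 Å longer than the calculated value and counts as a hit. The carbon-oxygen contact then shows a C9-O4 distance of 2.18 Å. The forecast of 2.50 Å for C9-O4 is 0.32 Å longer than the calculated value. For scale, the same two bonds stand at a C5-C7 distance of 1.51 Å at the product end of the path and a C9-O4 distance of 1.38 Å. The motion across the barrier divides between them: C5-C7 makes up 63% of the stretching of the two forming bonds in the imaginary mode, and C9-O4 makes up 37% of the stretching of the two forming bonds in the imaginary mode.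

What remains is the electronic side of the crossing. Between the two molecules, the gap from the HOMO of partner B to the LUMO of partner A at B3LYP-D3(BJ)/def2-SVP, 4.0 eV, is smaller than the gap from the HOMO of partner A to the LUMO of partner B at B3LYP-D3(BJ)/def2-SVP, 5.4 eV. Charges are IAO charges and bond orders are Wiberg bond orders in the IAO basis, at B3LYP-D3(BJ)/def2-SVP. Charge passes from one molecule to the other: partner A has given up 0.24 e of charge at the transition state, and partner B has taken up 0.24 e of charge at the transition state.

How far have the bonds come? The two forming bonds show a bond order of 0.40 for C5-C7 at the transition state and a bond order of 0.18 for C9-O4. The other two bonds in play show a bond order of 1.30 for C5-C9 and a bond order of 1.52 for C7-O4. Measured against the ring, C5-C7 has covered 41% of the way to its product bond order, and C9-O4 has covered 17% of the way to its product bond order. The two forming bonds have made 29% of their change in bond order on average. The blind forecast that the transition state would be central does not hold: this is an early transition state.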